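A: Begin with the groups flanking each moving bond. Here is `[nH]1c(CN2CCc3n[nH:7][c:2]([c:3]3C2)-[c:6]2[c:4]3c(cc[cH:8]2)ccc[cH:5]3)cc(=O)[nH]c1=O`, compound P: a naphthalene unit joined through C6-C2 to a pyrazole ring, and that five-membered ring shares an edge with a six-membered ring holding a tertiary amine nitrogen. From that nitrogen a methylene link runs out to a pyrimidine dione ring. Next to the axis of compound P, C8 bears a hydrogen, C4 belongs to a fused ring, N7 bears a hydrogen and C3 belongs to a fused ring.

B: Mine is `OC(C[S:13][c:14]1[n:16](-[c:12]2[c:11]3ccccc3c(c[cH:9]2)C2CC2)[c:10]2c(n1)cccn2)=O`, compound Q, where a naphthalene unit sits on a ring nitrogen, N16, of an imidazole ring fused to a pyridine ring. A thioether chain ending in a carboxylic acid leaves C14 through S13, and a cyclopropyl ring hangs on the far side of the naphthalene. Around N16-C12 of compound Q, C14 bears a sulfur substituent, C10 belongs to a fused ring, C11 belongs to a fused ring and C9 bears a hydrogen.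

A: The third is `c1cc2cc[c:20]([c:22](-[c:18]3[c:21]4c(cccn4)cc[cH:23]3)[c:19]2cc1)[O:24]C(N(CC)CC)=O`, compound R, a naphthalene unit bonded through C22-C18 to the carbocyclic ring of a quinoline. A diethyl carbamate group is attached at O24. Around C22-C18 of compound R, C20 bears a carbamate oxygen, C19 belongs to a fused ring, C21 belongs to a fused ring and C23 bears a hydrogen.

B: A naphthalene appears in all three drawings, each time bonded through a carbon beside a ring fusion carbon. Its partner changes: a pyrazole, a fused imidazole, a quinoline. What motion do all three undergo?

A: The step, each time, is the passage of two linked aromatic rings through a common plane.

B: Where do the figures come from?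

A: The source of both energies and geometries is the neural network potential OrbMol v2.

B: Walk me through the edges that meet on the way, starting with the pyrazole case.

A: Going through the plane brings C4 of compound P past N7 and C8 past C3. On the edge where C4 of compound P faces N7, the closest contact at the saddle point is H5···H7 at 1.65 Å. At the start the twist about C6-C2 of compound P is about 60°, at the saddle point 7°, at the end about 55°.

B: Now the fused imidazole, with its sulfur on the ring carbon beside the axis.

A: In the flat form of compound Q C14 lines up with C9, and C10 with C11. Where C14 of compound Q passes C9, S13···H9 closes to 2.16 Å at the transition state. The twist about N16-C12 of compound Q reads 6° in the transition structure, against about 75° at the start and about 75° at the end.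

B: And the carbamate with the quinoline?

A: Going through the plane brings C20 of compound R past C23 and C19 past C21. Where C20 of compound R passes C23, O24···H23 closes to 2.05 Å at the transition state. At the start the twist of one ring against the other of compound R is about 90°, at the saddle point 14°, at the end about 70°.

B: Did you try every route over the top?

A: One transition state was found in each molecule, and more may exist.

B: What reference stands behind those energies?

A: The potential stands in for ωB97M-V in def2-TZVPD.

B: How do the barriers rank?

A: Gas-phase electronic energy is meant, measured from the first minimum. The calculation gives a climb of 8.6 kcal/mol to the saddle point for compound P. One starting conformer of each molecule was followed. Next comes a barrier of 27.6 kcal/mol for compound Q, then a 33.9 kcal/mol barrier for compound R. Ranked by rising barrier: compound P, compound Q, compound R.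

B: And how do the ends compare with the starts?

A: The end of compound P lies at 0.3 kcal/mol against the start, which counts as level. The end of compound Q lies at 0.6 kcal/mol against the start, which counts as level. The end of compound R lies 1.1 kcal/mol above the start.

B: Do the remote groups, the pyrimidine dione ring on its methylene link and the cyclopropyl ring among them, enter these figures?

A: These molecules differ in more than the groups beside the axis.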